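A: Here is the step as drawn: `c1cc(C(=O)[C:1](=O)[O-:9])n(-c2ccccc2F)c1.C[CH2:7][Br:5]>>c1ccn(-c2c(cccc2)F)c1C([C:1](=O)[O:9][CH2:7]C)=O.[Br-:5]`. In the substrate, O9 carries the negative charge and sits on C1, which also bears a doubly bonded oxygen and is joined to a ketone carbon. In the bromoethane, C7 bears Br5 and a methyl group, along with its two hydrogens.

B: And the other end of the substrate?

A: The ketone carbon sits on a five-membered ring with one nitrogen, at the ring carbon next to that nitrogen. The nitrogen carries a phenyl ring, and that ring has a fluorine beside its point of attachment.

B: Which bonds change?

A: O9-C7 forms and C7-Br5 breaks. The negative charge sits on the substrate on the left and on the bromide on the right. The step is a substitution of halide by a carboxylate.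

B: How large is the barrier? And when someone quotes "the barrier", which kind of energy is meant, and counted from where?

A: For this step, the zero is the isolated molecules, in gas-phase electronic energy, unless said otherwise. The neural network potential OrbMol v2 supplied the energies and coordinates. On that footing the step has a 2.2 kcal/mol barrier above the separated molecules, in electronic energy. The path was traced from one starting conformer.

B: What changes when vibrations and the standard state enter?

A: Free energy (298 K and 1 atm, low modes treated after Grimme) instead of electronic energy lifts the barrier from the separate molecules by 13.4 kcal/mol. The step then has a 15.6 kcal/mol barrier above the separate molecules, in free energy.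

B: What does that treatment of low modes do?

A: Each vibration's entropy is placed between that of a harmonic oscillator and that of a free rotor, the softer vibrations lying closer to the rotor, while zero-point energy and enthalpy stay harmonic.

B: And with the two partners taken as one bound pair?

A: Then this step has a 15.0 kcal/mol barrier above the complex of both partners, in electronic energy. The electronic barrier is 12.8 kcal/mol higher from the partners' complex than from the isolated molecules.

B: And the same count in free energy?

A: There this step has a 16.1 kcal/mol barrier above the complex of both partners, in free energy. The potential stands in for ωB97M-V with def2-TZVPD.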